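The forecaster thought first about how the two drawn molecules could meet. The reaction as drawn is `COC[C:5](=[C:9]=[O:7])[C:6](C)=[O:1].FC(F)(F)[CH:3]=[O:8]>>COC[C:5]1=[C:6](C)[O:1][C@H:3](C(F)(F)F)[O:8][C:9]1=[O:7]`. The step drawn here, read from left to right, is a [4+2] cycloaddition of an alpha-oxoketene with a carbonyl compound to a 1,3-dioxin-4-one. Partner A is `COC[C:5](=[C:9]=[O:7])[C:6](C)=[O:1]`, which bears O1, C5, C6, O7 and C9, and partner B is `[O:8]=[CH:3]C(F)(F)F`, which bears C3 and O8. Partner A carries a ketene unit, with C9 double-bonded to C5 and to O7, and an acetyl group on the same C5, whose carbonyl is O1-C6. A methoxymethyl group also stands on C5. Partner B is an aldehyde in which C3 carries one hydrogen, the trifluoromethyl group and O8. Two bonds form, O1-C3 and C9-O8. The drawn product holds a six-membered ring. That ring runs through O1, C6, C5, C9, O8 and C3. On the way C6-C5 rises to a double bond, while O1-C6, C5-C9 and C3-O8 each drop to a single bond.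

The forecaster reasoned that C9 would be strongly electrophilic. It pictured an empty in-plane orbital at this ketene carbon. The forecaster concluded that O8 would attack C9 first, and that this bond would be well advanced at the saddle point. To the forecaster, O1-C3 should form later and should still be long at the saddle point. It reasoned that the trifluoromethyl group would make C3 very electrophilic, and that the group would also make O8 less nucleophilic. The forecaster thought that these two effects should pull in opposite directions on the barrier. It also reasoned that partner A would distort little and that pseudopericyclic character would ease the step. The forecaster judged that forming two sigma bonds from a ketene and an aldehyde should release a great deal of energy. It concluded that these points should keep the barrier down. The forecaster inferred that so strongly downhill a closure should have an early saddle point.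

Turning to the saddle point itself, the calculation shows a single imaginary frequency of 178i cm-1. O1-C3 makes up 32% of the stretching of the two forming bonds in the imaginary mode, and C9-O8 makes up 68% of the stretching of the two forming bonds in the imaginary mode. How long are the two forming bonds at this point? The optimised structure has O1-C3 measuring 2.01 Å at the transition state, and the forecast of 2.35 Å for O1-C3 is 0.34 Å longer than the calculated value. At the other forming bond the saddle point shows C9-O8 measuring 2.18 Å: the forecast of 1.80 Å for C9-O8 is 0.38 Å shorter than the calculated value. The ring of the product closes with O1-C3 measuring 1.41 Å at the product end of the path and C9-O8 measuring 1.39 Å.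

By bond order is meant the Wiberg bond order in the IAO basis, by charge the IAO charge, at B3LYP-D3(BJ)/def2-SVP. How far have the electrons moved from the starting bonds? The two new links stand at an O1-C3 bond order of 0.27 at the transition state and a C9-O8 bond order of 0.16. Along the chain of partner A the computed structure has a C6-C5 bond order of 1.19, an O1-C6 bond order of 1.59 and a C5-C9 bond order of 1.43. The carbonyl of partner B has a C3-O8 bond order of 1.68, and the ketene end of partner A has a C9-O7 bond order of 2.09. O1-C3 has covered 26% of the way to its product bond order, and C9-O8 has covered 16% of the way to its product bond order. The two forming bonds have made 21% of their change in bond order on average, with a synchronicity of 0.78 at the transition state. The blind forecast that the transition state would be early holds: the transition state is early.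

What do the orbitals of the two molecules look like? Partner A brings the HOMO of partner A at -6.9 eV at B3LYP-D3(BJ)/def2-SVP and the LUMO of partner A at -1.6 eV at B3LYP-D3(BJ)/def2-SVP. Partner B brings the HOMO of partner B at -8.3 eV at B3LYP-D3(BJ)/def2-SVP and the LUMO of partner B at -2.2 eV at B3LYP-D3(BJ)/def2-SVP. The gap from the HOMO of partner A to the LUMO of partner B at B3LYP-D3(BJ)/def2-SVP, 4.7 eV, is smaller than the gap from the HOMO of partner B to the LUMO of partner A at B3LYP-D3(BJ)/def2-SVP, 6.7 eV. Between the two molecules, partner A has given up 0.09 e of charge at the transition state, and partner B has taken up 0.09 e of charge at the transition state.

What remains is the energy of the step. Barriers are counted from the separated molecules; unless something else is named they are given in electronic energy with zero-point energy, in the gas phase, at B3LYP-D3(BJ)/def2-TZVP//B3LYP-D3(BJ)/def2-SVP. Bringing both molecules into their saddle-point shapes has its price: the electronic distortion energy of partner B at B3LYP-D3(BJ)/def2-SVP in the gas phase, 4.7 kcal/mol, is smaller than that of partner A, 11.4 kcal/mol. Against that price stands an electronic interaction energy of -20.2 kcal/mol between the two distorted partners at the transition state at B3LYP-D3(BJ)/def2-SVP in the gas phase. The whole step, from the reactants to the ring, comes with a -21.7 kcal/mol reaction energy in electronic energy with zero-point energy between the separate, relaxed molecules of the two sides at B3LYP-D3(BJ)/def2-TZVP//B3LYP-D3(BJ)/def2-SVP in the gas phase. The climb to the saddle point is a barrier in electronic energy with zero-point energy above the separated molecules at B3LYP-D3(BJ)/def2-TZVP//B3LYP-D3(BJ)/def2-SVP in the gas phase that comes to 3.9 kcal/mol. The blind forecast of 9.0 kcal/mol for the barrier in electronic energy with zero-point energy above the separated molecules at B3LYP-D3(BJ)/def2-TZVP//B3LYP-D3(BJ)/def2-SVP in the gas phase lies 5.1 kcal/mol over the calculated value. On the same geometries the more reliable ωB97M-V/def2-TZVP gives this step a reaction energy of -28.9 kcal/mol with zero-point energy.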